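Here is the molecule we talked about: `CCOC(=O)NC(=O)c1ccsc1NC(=O)c1ccc(S(=O)(=O)[N:5]2[CH2:4][CH2:3][CH:2]([O:6]C)[CH2:1][CH2:7]2)cc1`. Start at the ethyl end. The ethyl group sits on an oxygen of a carbamate, whose nitrogen carries another carbonyl, and that carbonyl joins a thiophene ring. The ring carbon beside the thiophene sulfur holds an amide nitrogen, and the amide carbonyl leads on to a benzene ring. Straight across that benzene ring sits a sulfonyl group, and its sulfur is bonded to N5, the nitrogen of a piperidine. A neural network potential named OrbMol v2 provided structures and energies. I leave the long arm aside here and look only at the far end of the drawing. What happens here is a piperidine ring moving out of its chair. The atoms that move are C4, C3, C2, C1, C7 and N5, with N5 bonded to both C4 and C7. C2 lies across the ring from N5 and carries O6, the oxygen of a methoxy group, while the sulfonyl group hangs from N5.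

The drawing leaves several things open. Where does O6 point at the start? What shape does the ring reach at the end of the step? What happens to the geometry at N5 and to the pucker of the ring along the way? What does the climb cost?

O6 on C2 is axial in the starting chair. Whether this chair is the lower of the two was not computed. The two minima are a chair and a boat-like form. The sum of the three bond angles at N5 reads 357° in the transition structure, against about 345° in the chair and about 355° in the boat-like form. The ring's puckering amplitude is 0.58 Å in the chair, 0.58 Å at the saddle and 0.71 Å in the boat-like form.

Gas-phase electronic energy is meant, measured from the starting minimum, unless said otherwise. The step asks for a climb of 8.1 kcal/mol in electronic energy to the saddle point, alongside a free energy barrier of 8.6 kcal/mol at 298 K (low modes after Grimme). The barrier comes from one initial conformer. The step ends 4.3 kcal/mol above its start in electronic energy. In free energy at 298 K, end minus start is 4.7 kcal/mol. The potential approximates ωB97M-V with def2-TZVPD. The boat-like form sits behind 3.8 kcal/mol in electronic energy for the reverse step. This is the first leg of a ring inversion; the way on to the other chair was not computed.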